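Let us put the step on the board: `c1c2CCCc3c(-c2ccc1)n1cnnc1[n:1]n3.[CH3:5][Cl:8]>>c12-c3ccccc3CCCc1n[n+:1]([CH3:5])c1n2cnn1.[Cl-:8]`. Two bonds change: N1-C5 forms and C5-Cl8 breaks. N1 is a ring nitrogen of the substrate, with a second ring nitrogen and a ring-fusion carbon as its neighbours, and C5 is the methyl carbon of the chloromethane. In the product N1 bears a formal positive charge and Cl8 is chloride. What happens here is a displacement of halide from an alkyl halide by a pyridine-type ring nitrogen.

How high is the barrier of this step, and what exactly do we mean by the barrier? Which kind of energy do we quote, and from which zero do we count? We fix one setting to begin with: the zero is the separate molecules, with gas-phase electronic energy, where nothing else is named. The source of structures and energies is the neural network potential OrbMol v2. For this saddle point the calculation shows a barrier that comes to 37.1 kcal/mol above the separated molecules, in electronic energy. The path was traced from a single initial conformer.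

Now the kind of energy. What becomes of the number when we leave bare electronic energy for free energy? In free energy (Grimme's treatment of low modes, at 298 K and 1 atm), the barrier from the separated molecules lies 11.8 kcal/mol higher than in electronic energy. On the board this stands as a barrier that comes to 48.9 kcal/mol above the separate molecules, in free energy. The treatment of low modes after Grimme places the entropy of each vibration between that of a harmonic oscillator and that of a free rotor, the softer the vibration the closer to the rotor, while zero-point energy and enthalpy stay harmonic.

Now the zero. Two partners can be counted apart, or as the pair they form once they have met, so how far apart do those two zeros lie? From the complex of the two partners the electronic barrier is 3.1 kcal/mol higher than from the separated molecules. We write up a barrier that comes to 40.2 kcal/mol above the complex of both partners, in electronic energy. Beside it goes a barrier that comes to 42.5 kcal/mol above the partners' complex, in free energy. The potential mimics ωB97M-V/def2-TZVPD.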